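Let us put the reaction on the board and take our time with it: `O=[C:8]([C@H]1OC[C@@H](CCCCc2c(C)oc(n2)-c2ccccc2)CO1)[O-:5].[Br:3][CH2:9]c1ccc(F)cc1>>O=[C:8]([C@H]1OC[C@H](CO1)CCCCc1nc(oc1C)-c1ccccc1)[O:5][CH2:9]c1ccc(F)cc1.[Br-:3]`. The forecaster thought first of O5 attacking the back of C9, with Br3 leaving from the opposite side. The forecaster reasoned that the anion and the neutral partner would bind tightly to each other. The forecaster judged the carboxylate to be a delocalised and fairly weak nucleophile. It reasoned that the neighbouring acetal carbon and its two ring oxygens would lower that basicity a little and raise the barrier slightly. The forecaster argued that the benzene ring at C9 should stabilise the transition state. The forecaster expected bromide to be an excellent leaving group and the step to be clearly exothermic. The forecaster guessed a value for the barrier from these opposing influences. It pictured C9 weakly bound to both O5 and Br3 at the transition state. The forecaster expected C9-Br3 to be stretched and the forming O5-C9 to be long.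

In kind, the step is an SN2 attack on an alkyl halide by a carboxylate.

Now we read the drawing ourselves. The substrate has a five-membered ring holding oxygen and nitrogen, joined by a chain of four methylene groups to a six-membered ring with two oxygens. The carboxylate stands on the ring carbon between those two oxygens. In the fluorobenzyl bromide, C9 lies between the benzene ring and Br3. One bond forms, O5-C9, and one breaks, C9-Br3. In the product, O5 is bonded to both C8 and C9, and bromide stands apart as an anion.

A neural network potential named OrbMol v2 yielded coordinates and energies. For everything that comes next, barriers start from the partners' complex, in gas-phase free energy (low modes treated after Grimme, 298 K, 1 atm), save where noted.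

How high is the climb? The computed step has a barrier that comes to 16.1 kcal/mol. The blind forecast of 10.0 kcal/mol for the barrier lay 6.1 kcal/mol too low. The barrier is that of one initial conformer.

Next we look at the transition state itself. The three reacting atoms make an angle O5-C9-Br3 of 167° at the saddle point. Before we read its bonds, a word on terms: GFN2-xTB yielded the Wiberg bond orders and the charges. We find a bond order of 0.30 for O5-C9 in the transition structure, a bond order of 0.48 for C9-Br3 and a bond order of 1.40 for C8-O5. As for the two partners, the substrate has given up charge at the transition state, and the fluorobenzyl bromide has taken up charge at the saddle point.

Now the lengths, and the bond that forms comes up on the board. Beside an O5-C9 distance of 1.45 Å at the product end of the path stands an O5-C9 distance of 2.02 Å at the saddle point. The guess of 2.05 Å for O5-C9 was 0.03 Å too long.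

Then we turn to the bond that breaks. We set a C9-Br3 distance of 1.98 Å at the start of the path beside C9-Br3 at 2.50 Å at the transition state. The forecast of 2.33 Å for C9-Br3 lay 0.17 Å too short. The potential stands in for ωB97M-V in def2-TZVPD.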